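As drawn, the reactant `C[C:9]1=[N:3][CH:1]=[CH:7][C:8]1(C)C` is a five-membered ring made of C9, N3, C1, C7 and C8. C8 is a quaternary carbon that carries two methyl groups. C9, its neighbour in the ring, carries one methyl group and is doubly bonded to N3. C1 and C7 each bear a hydrogen and share the second double bond of the ring. The product `C[C-:9]=[N+:3]=[CH:1][CH:7]=[C:8](C)C` is an open chain with a formal negative charge on C9 and a formal positive charge on N3. To get there, C8-C9 breaks, C8-C7 rises to a double bond, C7-C1 drops to a single bond, and C1-N3 rises to a double bond. The reacting atoms are the five ring atoms themselves.

From the structures alone, the forecaster reasoned that a neutral ring opens here to a chain with separated charges. It reasoned that nothing around the molecule would stabilise these charges, so the product should lie high above the reactant and the barrier should be correspondingly high. The forecaster saw no strong push toward opening in the substituents, although the two methyl groups on C8 were expected to stabilise the alkene that forms. For so costly a step the forecaster expected a saddle point that looks like the open chain. The forecaster pictured the cleavage and the shift of the double bonds as a single motion through one saddle.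

Two conventions come before the path is followed. For the energies, what follows is electronic energy at B3LYP-D3(BJ)/def2-SVP in the gas phase wherever nothing else is named, with each barrier counted from the minimum at the reactant end of the path. For the electronic descriptors, the bond orders are of Wiberg's kind, in the IAO basis and the charges are IAO charges.

The bond to watch on the way out of the ring is the one between the quaternary carbon and the imine carbon. In the calculation, 27% into the stretch of the path in which the bonds change, the electronic energy at B3LYP-D3(BJ)/def2-SVP in the gas phase stands at 38.7 kcal/mol above the minimum at the reactant end of the path; C8-C9 is 1.94 Å long (bond order 0.77). On the manner in which the bonds change: the blind forecast that the path would run in one stage holds: along the path the bonds change in one stage.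

Where does the top of the path lie? In the calculation, the transition state lies at 75% of the stretch of the path in which the bonds change. On its position: the blind forecast that the transition state would be late holds: judged by how far the bond changes have come, the transition state is late.

How high is that top? The calculation gives a 57.2 kcal/mol barrier in electronic energy above the minimum at the reactant end of the path at B3LYP-D3(BJ)/def2-SVP in the gas phase. On the same geometries, the second method gives a 65.0 kcal/mol barrier in electronic energy above the minimum at the reactant end of the path at ωB97M-V/def2-TZVP//B3LYP-D3(BJ)/def2-SVP in the gas phase. On the height: the blind forecast of 42.0 kcal/mol for the barrier in electronic energy above the minimum at the reactant end of the path at B3LYP-D3(BJ)/def2-SVP in the gas phase came out 15.2 kcal/mol too low.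

What remains is the product end of the path, where the separation of the two carbon atoms and the energy of the opened chain can be inspected. There, 96% into the stretch of the path in which the bonds change, the electronic energy at B3LYP-D3(BJ)/def2-SVP in the gas phase stands at 54.6 kcal/mol above the minimum at the reactant end of the path; C8-C9 is 2.86 Å long (bond order 0.14).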